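Which bonds change in this ring, and what does each reacting atom carry when the step is over?

Let us begin with the groups as drawn in `C[C:4](=O)[C@@:9]1(C)[CH:7]=[CH:3][CH:8]=[CH:6]1>>C[C:4](=O)[C@@H:7]1[C:9](C)=[CH:6][CH:8]=[CH:3]1`. C9 is the one saturated carbon of the ring, and it carries a methyl group and an acetyl group. C4 is the carbonyl carbon of that acetyl group, so the link between the ring and the acetyl group is the C4-C9 bond. The ring neighbours of C9 are C7 and C6, and each of them carries one hydrogen. C3 and C8 complete the ring, with one hydrogen on each.

As drawn, from left to right, this step is a [1,5]-sigmatropic shift of an acyl group around a cyclopentadiene ring.

The ring on the left has five carbons and two double bonds, C7-C3 and C8-C6, and the single bond C3-C8 links those two. C9 closes the ring between C7 and C6. Across the arrow, the C4-C9 bond breaks and the C4-C7 bond forms. C4 is bonded to three atoms on both sides: its oxygen, the methyl carbon of the acetyl group, and one ring carbon. That ring carbon is the one thing that changes for C4. The ring keeps all five of its carbons, and no hydrogen changes its carbon. Within the ring, the C7-C3 bond drops to a single bond and the C8-C6 bond drops to a single bond. The C9-C6 bond rises to a double bond, and the C3-C8 bond rises to a double bond. In the product, C7 is the saturated ring carbon, bearing the acetyl group and one hydrogen, and C9 bears the methyl group alone beyond its ring bonds.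

In this class one molecule passes through the saddle point; level, geometries and harmonic frequencies: B3LYP-D3(BJ)/def2-SVP; an ideal gas, 298.15 K, 1 atm; barriers count from the reactant at its lowest located minimum. From electronic to Gibbs free energy a barrier adds three changes: zero-point energy, thermal enthalpy, and entropy times minus the temperature. This reaction's barrier: 19.1 kcal/mol in electronic energy, 19.1 kcal/mol in free energy; the correction is 0.0 kcal/mol. Over 145 counted reactions of the class: a median of -0.6 kcal/mol, -1.4 kcal/mol to +0.1 kcal/mol for four in five; here it lies inside that range. A margin of 0.8 kcal/mol around the electronic barrier less 0.6 kcal/mol took in at least four in five of these reactions: keep it for a further reaction. What the median correction gives here, 18.5 kcal/mol, misses the computed 19.1 kcal/mol by 0.6 kcal/mol: inside the margin.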